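The step `C[C:6](C#N)=[N+:7]=[N-:1].COC[N:8]=[CH2:9]>>COC[N:8]1[N:1]=[N:7][C@@:6](C)(C#N)[CH2:9]1` has to make two bonds, C6-C9 and N1-N8, and none has to break entirely. C6-N7 drops to a single bond, and C9-N8 drops to a single bond. C6 carries a methyl group and a cyano group, C9 is the methylene end of the imine, and N8 bears the methoxymethyl group. N1 is the terminal nitrogen of the diazo unit and N7 its central nitrogen. Read around the product, N8, N1, N7, C6 and C9 make a ring of five atoms. The step drawn here, read from left to right, is a 1,3-dipolar cycloaddition of a diazo compound to an imine.

How high does the saddle point between the two molecules and this ring lie? Does that height stay one number when the kind of energy changes? And what becomes of it when the same structures are passed to another level?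

A height needs a convention. Energies are given in electronic energy at ωB97M-V/def2-TZVP//B3LYP-D3(BJ)/def2-SVP in the gas phase and a barrier is counted from the separated molecules, unless something else is named. On that footing the two molecules face a barrier of 15.7 kcal/mol at ωB97M-V/def2-TZVP//B3LYP-D3(BJ)/def2-SVP in the gas phase, in electronic energy, above the separated molecules. That figure is the bare electronic energy, the bottom rung of a ladder of kinds. Vibrations enter with the zero-point term, and the two molecules then face a barrier of 17.0 kcal/mol at ωB97M-V/def2-TZVP//B3LYP-D3(BJ)/def2-SVP in the gas phase, in electronic energy with zero-point energy, above the separated molecules. Enthalpy is the next rung, where the step has a barrier of 16.2 kcal/mol at ωB97M-V/def2-TZVP//B3LYP-D3(BJ)/def2-SVP in the gas phase, in enthalpy, above the separated molecules. Free energy comes next, and the same saddle point carries a barrier of 30.5 kcal/mol at ωB97M-V/def2-TZVP//B3LYP-D3(BJ)/def2-SVP in the gas phase, in free energy (harmonic, 1 atm), above the separated molecules.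

The handling of soft vibrations is a further choice. The treatment of low modes after Grimme gives each vibration an entropy between that of a harmonic oscillator and that of a free rotor, closer to the rotor the softer the vibration, while zero-point energy and enthalpy stay harmonic. Under this treatment the saddle point carries a barrier of 30.8 kcal/mol at ωB97M-V/def2-TZVP//B3LYP-D3(BJ)/def2-SVP in the gas phase, in free energy (low modes after Grimme, 1 atm), above the separated molecules.

The standard state is the remaining choice among the kinds of energy. With harmonic vibrations, the step then has a barrier of 28.6 kcal/mol at ωB97M-V/def2-TZVP//B3LYP-D3(BJ)/def2-SVP in the gas phase, in free energy (harmonic, 1 M), above the separated molecules. With low modes after Grimme, it has a barrier of 29.0 kcal/mol at ωB97M-V/def2-TZVP//B3LYP-D3(BJ)/def2-SVP in the gas phase, in free energy (low modes after Grimme, 1 M), above the separated molecules.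

The geometries now stay fixed, and only the method behind the energy changes. Level after level on the same structures (the saddle point and the minima on both sides, from B3LYP-D3(BJ)/def2-SVP), the barrier in electronic energy above the separated molecules in the gas phase reads 13.1 kcal/mol at B3LYP-D3(BJ)/def2-SVP, 15.9 kcal/mol at B3LYP-D3(BJ)/def2-TZVP, 17.8 kcal/mol at M06-2X/def2-TZVP and 15.7 kcal/mol at ωB97M-V/def2-TZVP. Set against the level of the geometry itself, going from B3LYP-D3(BJ)/def2-SVP to B3LYP-D3(BJ)/def2-TZVP//B3LYP-D3(BJ)/def2-SVP, in electronic energy in the gas phase, raises the barrier, counted from the separated molecules, by 2.8 kcal/mol. In the same comparison, going from B3LYP-D3(BJ)/def2-SVP to M06-2X/def2-TZVP//B3LYP-D3(BJ)/def2-SVP, in electronic energy in the gas phase, raises the barrier, counted from the separated molecules, by 4.7 kcal/mol.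

Where does the step lead once the ring has closed? The step has a -18.9 kcal/mol reaction energy at B3LYP-D3(BJ)/def2-SVP in the gas phase, in electronic energy, between the minima at the two ends of the path. The step ends with a -25.5 kcal/mol reaction energy at ωB97M-V/def2-TZVP//B3LYP-D3(BJ)/def2-SVP in the gas phase, in electronic energy, between the minima at the two ends of the path.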